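I start with what the forecaster could see. It had the drawn structures, the list of bonds that change, the level and the medium. It had no number from the calculation, no geometry, no energy. I put myself in the same seat and read the drawing.

Partner A is `[CH2-:7]/[N+:6](C)=[CH:9]/C#N`, which bears N6, C7 and C9, and partner B is `[CH:2]#[C:8][Si](C)(C)C`, which bears C2 and C8. In partner A, N6 carries a formal positive charge and a methyl group. C7 is a bare methylene end with the formal negative charge. C9 bears a hydrogen and the cyano group. In partner B, C2 is the end with a hydrogen, and C8 bears the trimethylsilyl group. The whole step is `C/[N+:6]([CH2-:7])=[CH:9]\C#N.C[Si](C)(C)[C:8]#[CH:2]>>C[Si](C)(C)[C:8]1=[CH:2][C@@H:9](C#N)[N:6](C)[CH2:7]1`. I trace it. C9-C2 forms. C7-C8 forms. A five-membered ring results, with one nitrogen in it. The product is `CN1CC([Si](C)(C)C)=C[C@H]1C#N`.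

Now the forecaster's line of thought. The forecaster reasoned that the two ends of partner A differ. It thought that the methylene end carries the greater part of the negative charge and should be the better nucleophile. It reasoned that the cyano group draws charge away from the other end, so that this end should be the poorer donor. From this the forecaster expected the bond from the methylene end to be the shorter of the two at the saddle point. It also thought that the trimethylsilyl group would keep that approach from getting very close, so the gap between the two lengths should stay limited. On the barrier, the forecaster reasoned that an alkyne should react less readily than an alkene. It judged that the cyano group should temper partner A, so the climb from the complex would be neither tiny nor large. On the position, the forecaster reasoned that a strongly exothermic ring closure should reach its saddle point while the new bonds are still long.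

That is the whole of it. I move on to the calculation, geometry to begin with.

I ask how the path is laid out. The path has a single stage, and along the path C9-C2 and C7-C8 change together. The saddle point is a true one, with a single imaginary frequency of 317i cm-1.

I take the bond at the cyano-bearing end. The optimised saddle point has C9-C2 at 2.36 Å at the transition state. The forecast of 2.45 Å for C9-C2 came out 0.09 Å too long, which counts as a hit.

Then the bond at the methylene end. Here I find C7-C8 at 2.45 Å. On this length, the forecast of 2.25 Å for C7-C8 came out 0.20 Å too short. The guess that the bond from the methylene end would be the shorter of the two did not hold.

For scale I look at where these two distances finish. The ring holds C9-C2 at 1.53 Å at the product end of the path and C7-C8 at 1.52 Å.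

Next question: how much bonding is there at the saddle point? I need a convention before I quote anything: the charges are IAO charges and the bond orders are of Wiberg's kind, in the IAO basis, at B3LYP-D3(BJ)/def2-SVP. With that fixed, C9-C2 stands at 26% of its change in bond order at the transition state, and C7-C8 stands at 24% of its change in bond order. The triple bond of partner B appears as C2-C8 with a bond order of 2.60. Inside partner A I note C7-N6 with a bond order of 1.40. How much charge passes between the two? Partner A has given up 0.10 e of charge at the transition state.

Where on the path does the saddle point sit? The blind forecast that the transition state would be early holds: this is an early transition state.

Now the energies. One convention applies here: energies are given in enthalpy at ωB97M-V/def2-TZVP//B3LYP-D3(BJ)/def2-SVP in the gas phase, unless something else is named, and a barrier is counted from the complex of the two partners.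

I look at the cost of bending each partner. For the one with nitrogen it takes 7.2 kcal/mol of electronic energy to distort partner A into its transition-state shape at B3LYP-D3(BJ)/def2-SVP in the gas phase. For the alkyne it takes 6.1 kcal/mol of electronic energy to distort partner B into its transition-state shape at B3LYP-D3(BJ)/def2-SVP in the gas phase. Set against these stands an electronic interaction energy of -15.8 kcal/mol between the two distorted partners at the transition state at B3LYP-D3(BJ)/def2-SVP in the gas phase.

What does the ring closure release? The path ends with a reaction energy of -59.1 kcal/mol in enthalpy between the minima at the two ends of the path at ωB97M-V/def2-TZVP//B3LYP-D3(BJ)/def2-SVP in the gas phase.

The climb is what remains. The calculation gives a 5.6 kcal/mol barrier in enthalpy above the complex of the two partners at ωB97M-V/def2-TZVP//B3LYP-D3(BJ)/def2-SVP in the gas phase. Against this number, the blind forecast of 12.0 kcal/mol for the barrier in enthalpy above the complex of the two partners at ωB97M-V/def2-TZVP//B3LYP-D3(BJ)/def2-SVP in the gas phase came out 6.4 kcal/mol too high.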